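`C[C:6](C)=[S+:8][O-:9].Fc1cc(F)cc([C:3]#[CH:7])c1`

Two methyl groups sit on C6, which also carries S8 and its terminal oxygen O9. A difluorophenyl ring sits on C3 of the alkyne, and C7 at the other end carries one hydrogen. Drawn in full, the step is `C[C:6](C)=[S+:8][O-:9].Fc1cc(F)cc([C:3]#[CH:7])c1>>C[C:6]1(C)[S:8][O:9][CH:7]=[C:3]1c1cc(F)cc(F)c1`.

As drawn, from left to right, this step is a 1,3-dipolar cycloaddition of a sulfine (a thiocarbonyl oxide) to an alkyne.

Which bonds must change? C6-C3 forms and O9-C7 forms. C6-S8 drops to a single bond, and C3-C7 drops to a double bond. The product holds a five-membered ring of C6, C3, C7, O9 and S8.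

What barrier should such a pair face? The forecaster expected the methyl groups on C6 and the aryl group on C3 to raise it. The forecaster reasoned that the two fluorines should help C6 engage the alkyne and partly offset that cost. It reasoned that a stiffer pi bond should make the alkyne a poorer partner than an alkene. The forecaster concluded that the barrier should be intermediate.

What should the reaction release? The forecaster reasoned that trading two pi bonds for two sigma bonds should make the step downhill. It expected the loss of the charge separation in the sulfine to help. It also expected conjugation of the new double bond with the aryl ring to add further stabilization.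

How high is the barrier, then? Unless something else is named, an energy here is an electronic energy at ωB97M-V/def2-TZVP on geometries from B3LYP-D3(BJ)/def2-SVP in the gas phase, and a barrier is counted from the separated molecules. The calculation gives a 22.8 kcal/mol barrier in electronic energy above the separated molecules at ωB97M-V/def2-TZVP//B3LYP-D3(BJ)/def2-SVP in the gas phase. The blind forecast of 20.0 kcal/mol for the barrier in electronic energy above the separated molecules at ωB97M-V/def2-TZVP//B3LYP-D3(BJ)/def2-SVP in the gas phase came out 2.8 kcal/mol too low.

Does the kind of energy change that figure? The first step along this ladder stands at a 23.7 kcal/mol barrier in electronic energy with zero-point energy above the separated molecules at ωB97M-V/def2-TZVP//B3LYP-D3(BJ)/def2-SVP in the gas phase. The enthalpy of activation is the difference in enthalpy between the saddle point and the separated molecules. For it the ladder has a 23.2 kcal/mol barrier in enthalpy above the separated molecules at ωB97M-V/def2-TZVP//B3LYP-D3(BJ)/def2-SVP in the gas phase. Free energy brings a 36.4 kcal/mol barrier in free energy (harmonic, 1 atm) above the separated molecules at ωB97M-V/def2-TZVP//B3LYP-D3(BJ)/def2-SVP in the gas phase. Then comes a 37.4 kcal/mol barrier in free energy (low modes after Grimme, 1 atm) above the separated molecules at ωB97M-V/def2-TZVP//B3LYP-D3(BJ)/def2-SVP in the gas phase. The standard state is the final choice here, with a 34.5 kcal/mol barrier in free energy (harmonic, 1 M) above the separated molecules at ωB97M-V/def2-TZVP//B3LYP-D3(BJ)/def2-SVP in the gas phase and a 35.5 kcal/mol barrier in free energy (low modes after Grimme, 1 M) above the separated molecules at ωB97M-V/def2-TZVP//B3LYP-D3(BJ)/def2-SVP in the gas phase.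

And the level of theory, with the structures held fixed? On the geometries optimised at B3LYP-D3(BJ)/def2-SVP, the saddle point's and those of the minima on both sides, the barrier in electronic energy above the separated molecules in the gas phase comes to 11.4 kcal/mol at B3LYP-D3(BJ)/def2-SVP, 21.5 kcal/mol at B3LYP/6-31G(d), 11.4 kcal/mol at B3LYP-D3(BJ)/6-31G(d), 20.2 kcal/mol at B3LYP-D3(BJ)/def2-TZVP and 22.8 kcal/mol at ωB97M-V/def2-TZVP. Each of the others can be set against the geometry's own level. First, going from B3LYP-D3(BJ)/def2-SVP to B3LYP/6-31G(d)//B3LYP-D3(BJ)/def2-SVP, in electronic energy in the gas phase, raises the barrier, counted from the separated molecules, by 10.1 kcal/mol. Then, going from B3LYP-D3(BJ)/def2-SVP to B3LYP-D3(BJ)/6-31G(d)//B3LYP-D3(BJ)/def2-SVP, in electronic energy in the gas phase, moves the barrier, counted from the separated molecules, by 0.0 kcal/mol, which counts as about the same. Finally, going from B3LYP-D3(BJ)/def2-SVP to B3LYP-D3(BJ)/def2-TZVP//B3LYP-D3(BJ)/def2-SVP, in electronic energy in the gas phase, raises the barrier, counted from the separated molecules, by 8.8 kcal/mol.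

Where does the step lead? The path closes with a reaction energy of -39.6 kcal/mol in electronic energy between the minima at the two ends of the path at ωB97M-V/def2-TZVP//B3LYP-D3(BJ)/def2-SVP in the gas phase. The same minima show a reaction energy of -48.6 kcal/mol in electronic energy between the minima at the two ends of the path at B3LYP-D3(BJ)/def2-SVP in the gas phase. The two sides also give a reaction energy of -45.9 kcal/mol in electronic energy between the separate, relaxed molecules of the two sides at ωB97M-V/def2-TZVP//B3LYP-D3(BJ)/def2-SVP in the gas phase. The blind forecast of -40.0 kcal/mol for the reaction energy in electronic energy between the separate, relaxed molecules of the two sides at ωB97M-V/def2-TZVP//B3LYP-D3(BJ)/def2-SVP in the gas phase came out 5.9 kcal/mol too high.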